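Looking at `C[N-:1][N+:8]#[C:9]C(F)(F)F.COC(OC)[C:6]#[CH:2]>>COC(OC)[c:6]1[c:9](C(F)(F)F)[n:8][n:1](C)[cH:2]1`, I see a methyl group on N1 and a trifluoromethyl group on C9, and those two atoms are the ends of the open three-atom chain N1, N8, C9 in the charged molecule. N1 carries the formal negative charge, N8 carries the formal positive charge, and N8 is tied to C9 by a triple bond. The partner is a small terminal alkyne, with its triple bond between C6 and C2. C2 is the open end of that alkyne and carries a hydrogen. C6 carries a carbon that holds one hydrogen and two methoxy groups, which makes that side chain a dimethyl acetal. Neither starting molecule contains a ring. The carbon end of the chain, C9, meets the substituted alkyne carbon, C6, and the C9-C6 bond forms. The nitrogen end of the chain, N1, meets the hydrogen-bearing alkyne carbon, C2, and the N1-C2 bond forms. The product is a neutral ring of five atoms, in the order N1, N8, C9, C6, C2, and both triple bonds are gone from its drawing. N1 now has three bonds and no charge, and N8 has no group of its own.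

33 reactions that we have computed ourselves make up a card (the numbers of one class's reactions, counted together) of this reaction's class: each is, as drawn, a 1,3-dipolar cycloaddition of a nitrile imine to an alkyne; without exception they pair a nitrile imine with a terminal alkyne; the card takes, of each reaction, the path that bonds the substituted carbon of the alkyne to the carbon end of the dipole; each holds 10 to 15 non-hydrogen atoms in all. The setting: electronic energy, ωB97M-V/def2-TZVP//B3LYP-D3(BJ)/def2-SVP, the gas phase; a barrier is measured from the separated molecules. Eight of ten barriers of the card lie between 1.5 kcal/mol and 9.4 kcal/mol; the median is 5.5 kcal/mol. On its own members, one left out at a time, the card's estimate errs by 2.3 kcal/mol on the mean and stays within two kcal/mol for 52% of them. Without this reaction in the count the card's median, its estimate, is 5.7 kcal/mol. Calculated, this reaction's barrier is 5.1 kcal/mol. This reaction's barrier falls inside the span of eight of ten of the card's barriers. Estimate and calculation lie 0.6 kcal/mol apart, the estimate too high; on the mean the card errs by 2.3 kcal/mol, so this miss is the smaller. At the saddle point, C9-C6 spans 2.32 Å to 2.47 Å over the card's middle eight tenths, is estimated at 2.36 Å and calculated at 2.36 Å; N1-C2 spans 2.28 Å to 2.45 Å over the card's middle eight tenths, is estimated at 2.37 Å and calculated at 2.41 Å.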